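`C=C/[CH:2]=[N+:1](\C)[CH2-:9].CC[C:4]#[CH:3]`

What does one group on C2 do to the barrier of this ring closure? Let us draw the vinyl member on the board: `C=C/[CH:2]=[N+:1](\C)[CH2-:9].CC[C:4]#[CH:3]>>C=C[C@@H:2]1[N:1](C)[CH2:9][CH:3]=[C:4]1CC`. Beneath it we draw the acetyl member: `C/[N+:1]([CH2-:9])=[CH:2]\[C:8](C)=O.CC[C:4]#[CH:3]>>CC[C:4]1=[CH:3][CH2:9][N:1](C)[C@H:2]1[C:8](C)=O`. In both, the partner is `[CH:3]#[C:4]CC`, and two bonds form, C2-C4 and C9-C3. The product has a ring of five atoms: N1, C2, C4, C3 and C9. C4-C3, a triple bond as drawn, is a double bond in that ring, and N1-C2, a double bond as drawn, is a single bond there.

Now look at what we have varied. C2 bears a vinyl group in one member and, through C8, an acetyl group in the other. The varied group sits directly on an atom that gains a bond, and the rest of the two drawings is identical. That leaves us with open questions. Does the barrier move, and in which direction? Do the two new bonds respond to the change? At which of the reacting atoms does the charge differ between the members?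

We need a convention for the energies. Read every energy as electronic energy at ωB97M-V/def2-TZVP on geometries from B3LYP-D3(BJ)/def2-SVP in the gas phase unless the sentence names something else, and every barrier as measured from the separated molecules. In the calculation, from the acetyl member to the vinyl member the barrier in electronic energy above the separated molecules at ωB97M-V/def2-TZVP//B3LYP-D3(BJ)/def2-SVP in the gas phase goes down by 4.3 kcal/mol, from 5.4 kcal/mol to 1.1 kcal/mol.

Let us turn to the saddle points of the two members. For these structures, by bond order is meant the Wiberg bond order in the IAO basis, by charge the IAO charge, at B3LYP-D3(BJ)/def2-SVP. On the position along the path, the transition state is early in both members. We ask about C2-C4, the bond at the varied group, and then about C9-C3. The two members are about the same in the share of its change in bond order that C2-C4 has made, the share of its change in bond order that C9-C3 has made and the charge on C3, all at the transition state.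

The charges on the reacting carbons come next, and we take them one atom at a time. At C2, the atom that carries the group, the charge on C2 at the transition state of the acetyl member, -0.19 e, is more negative than that at the transition state of the vinyl member, -0.13 e. C4, the atom bonding to C2, carries a charge of -0.06 e on C4 at the transition state of the vinyl member, and the acetyl member shows a charge of -0.04 e on C4 at the transition state of the acetyl member.

Where does the step end for each member? The reaction energy in electronic energy between the separate, relaxed molecules of the two sides at ωB97M-V/def2-TZVP//B3LYP-D3(BJ)/def2-SVP in the gas phase for the acetyl member, -75.4 kcal/mol, is higher than that for the vinyl member, -83.2 kcal/mol. The pair of barriers has a second reading as well: the barrier in electronic energy above the separated molecules at B3LYP-D3(BJ)/def2-SVP in the gas phase for the vinyl member, -1.2 kcal/mol, is lower than that for the acetyl member, 2.1 kcal/mol.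

One reacting atom remains on the board: C9, the methylene end that bonds to C3. The charge on C9 at the transition state of the acetyl member, -0.20 e, is more positive than that at the transition state of the vinyl member, -0.26 e. Does the charge on C9 go along with the barrier here? In this pair the lower barrier in electronic energy above the separated molecules at ωB97M-V/def2-TZVP//B3LYP-D3(BJ)/def2-SVP in the gas phase goes with the more negative charge on C9 at the transition state.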